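In the reaction `C1CC1[N+:9](=[CH2:3])[O-:8].CN(C)/[CH:1]=[CH:2]/C#N>>CN(C)[C@H:1]1[O:8][N:9](C2CC2)[CH2:3][C@@H:2]1C#N`, the alkene carbon C1 carries a dimethylamino group and its neighbour C2 carries a cyano group. On the other partner, N9 stands between O8 and the methylene carbon C3, and it also carries a cyclopropyl ring. N9 bears the formal positive charge and O8 the formal negative charge. C3-C2 and O8-C1 are the new bonds, while C3-N9 and C2-C1 each drop to a single bond. The product `CN(C)[C@H]1ON(C2CC2)C[C@@H]1C#N` holds a five-membered ring with two ring heteroatoms side by side. The step drawn here, read from left to right, is a 1,3-dipolar cycloaddition of a nitrone to an alkene. The saddle point of this step has the endo shape, with the cyano group as the reference group. How high is its barrier, and what becomes of that number when the kind of energy, the level of theory or the medium is changed? Unless something else is named, barriers are counted from the separated molecules and given in electronic energy, in the gas phase, at ωB97M-V/def2-TZVP//B3LYP-D3(BJ)/def2-SVP. On this footing, the endo saddle point presents a 10.8 kcal/mol barrier in electronic energy above the separated molecules at ωB97M-V/def2-TZVP//B3LYP-D3(BJ)/def2-SVP in the gas phase. With zero-point energy included, the step shows a 12.1 kcal/mol barrier in electronic energy with zero-point energy above the separated molecules at ωB97M-V/def2-TZVP//B3LYP-D3(BJ)/def2-SVP in the gas phase. The next kind of energy brings an 11.5 kcal/mol barrier in enthalpy above the separated molecules at ωB97M-V/def2-TZVP//B3LYP-D3(BJ)/def2-SVP in the gas phase. The harmonic treatment of free energy then brings a 25.5 kcal/mol barrier in free energy (harmonic, 1 atm) above the separated molecules at ωB97M-V/def2-TZVP//B3LYP-D3(BJ)/def2-SVP in the gas phase. The treatment of low modes after Grimme places the entropy of each vibration between that of a harmonic oscillator and that of a free rotor, the softer vibrations standing closer to the rotor, and it leaves zero-point energy and enthalpy harmonic. This treatment brings a 26.1 kcal/mol barrier in free energy (low modes after Grimme, 1 atm) above the separated molecules at ωB97M-V/def2-TZVP//B3LYP-D3(BJ)/def2-SVP in the gas phase. A change of standard state leads to a 23.6 kcal/mol barrier in free energy (harmonic, 1 M) above the separated molecules at ωB97M-V/def2-TZVP//B3LYP-D3(BJ)/def2-SVP in the gas phase, and with the low modes treated as above to a 24.2 kcal/mol barrier in free energy (low modes after Grimme, 1 M) above the separated molecules at ωB97M-V/def2-TZVP//B3LYP-D3(BJ)/def2-SVP in the gas phase. The level of theory is the next thing to vary, on unchanged geometries. With the saddle point and the minima on both sides kept as optimised at B3LYP-D3(BJ)/def2-SVP, the barrier in electronic energy above the separated molecules in the gas phase comes to 7.1 kcal/mol at B3LYP-D3(BJ)/def2-SVP, 15.8 kcal/mol at B3LYP/6-31G(d), 12.3 kcal/mol at M06-2X/def2-TZVP and 10.8 kcal/mol at ωB97M-V/def2-TZVP. Set against the geometry's own level, in electronic energy in the gas phase, the change from B3LYP-D3(BJ)/def2-SVP to B3LYP/6-31G(d)//B3LYP-D3(BJ)/def2-SVP raises the barrier, counted from the separated molecules, by 8.7 kcal/mol. In the same comparison, in electronic energy in the gas phase, the change from B3LYP-D3(BJ)/def2-SVP to M06-2X/def2-TZVP//B3LYP-D3(BJ)/def2-SVP raises the barrier, counted from the separated molecules, by 5.2 kcal/mol. The medium comes last. Going from the gas phase to a conductor-like polarizable continuum model of toluene at B3LYP-D3(BJ)/def2-SVP, in electronic energy, raises the barrier, counted from the separated molecules, by 2.4 kcal/mol; going from the gas phase to the SMD (solvation model based on density) continuum model of toluene at B3LYP-D3(BJ)/def2-SVP, in electronic energy, raises the barrier, counted from the separated molecules, by 3.4 kcal/mol. Going from the gas phase to a conductor-like polarizable continuum model of acetonitrile at B3LYP-D3(BJ)/def2-SVP, in electronic energy, raises the barrier, counted from the separated molecules, by 4.7 kcal/mol; going from the gas phase to the SMD (solvation model based on density) continuum model of acetonitrile at B3LYP-D3(BJ)/def2-SVP, in electronic energy, raises the barrier, counted from the separated molecules, by 4.6 kcal/mol. The path ends with a reaction energy of -5.1 kcal/mol in electronic energy between the minima at the two ends of the path at B3LYP-D3(BJ)/def2-SVP in the gas phase. The step has a reaction energy of -14.2 kcal/mol in electronic energy between the minima at the two ends of the path at ωB97M-V/def2-TZVP//B3LYP-D3(BJ)/def2-SVP in the gas phase.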